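Each molecule is drawn as a four-membered ring: `CO[C:6]1=[CH:5][C@H:9](c2ccncc2)[C:2]1=O` and `CO[C:6]1=[CH:5][C@@H:9](C[Si](C)(C)C)[C:2]1=O`. C2 carries the carbonyl oxygen, C6 carries the methoxy group, C5 carries one hydrogen, and C9 carries one hydrogen and the group that varies. That group is 4-pyridyl in one member and (trimethylsilyl)methyl in the other. The reaction opens the ring, as in `CO[C:6]1=[CH:5][C@H:9](c2ccncc2)[C:2]1=O>>CO[C:6](/[CH:5]=[CH:9]/c1ccncc1)=[C:2]=O`. C2-C9 breaks, C2-C6 rises to a double bond, C5-C9 rises to a double bond, and C6-C5 drops to a single bond. The varied group stands directly on C9, an atom that loses a bond.

What should that group do to the barrier? From the structures one would expect C9 to move toward a trigonal alkene end as the bond breaks. The forecaster reasoned that the 4-pyridyl ring should overlap with the developing p orbital on C9. It reasoned that this conjugation should be present already at the transition state, and that the ring nitrogen would weaken it without removing it. The forecaster thought the (trimethylsilyl)methyl group could help only through its carbon-silicon bond, and that this help would be weaker than direct conjugation with the ring. The forecaster concluded that the 4-pyridyl member would have the lower barrier, and that the silicon group's help would offset only part of the gap between them.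

Unless something else is named, an energy here is an electronic energy at ωB97M-V/def2-TZVP on geometries from B3LYP-D3(BJ)/def2-SVP in the gas phase, and a barrier is counted from the minimum at the reactant end of the path. The blind forecast that the 4-pyridyl member would have the lower barrier holds: the barrier in electronic energy above the minimum at the reactant end of the path at ωB97M-V/def2-TZVP//B3LYP-D3(BJ)/def2-SVP in the gas phase for the (trimethylsilyl)methyl member, 30.8 kcal/mol, is higher than that for the 4-pyridyl member, 29.2 kcal/mol. From one member to the other, the barrier in electronic energy above the minimum at the reactant end of the path at ωB97M-V/def2-TZVP//B3LYP-D3(BJ)/def2-SVP in the gas phase of the 4-pyridyl member lies 1.6 kcal/mol below that of the (trimethylsilyl)methyl member. On the size of that difference, the blind forecast of 2.5 kcal/mol for the gap by which the 4-pyridyl member would lie below the other, both barriers taken in electronic energy above the minimum at the reactant end of the path at ωB97M-V/def2-TZVP//B3LYP-D3(BJ)/def2-SVP in the gas phase, came out 0.9 kcal/mol too large, which counts as a hit.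

What does each transition state look like along the breaking bond? The bond orders are of Wiberg's kind, in the IAO basis and the charges are IAO charges, at B3LYP-D3(BJ)/def2-SVP. The bond to ask about is C2-C9, the one that breaks. The share of its change in bond order that C2-C9 has made at the transition state of the (trimethylsilyl)methyl member, 59%, and that at the transition state of the 4-pyridyl member, 64%, are about the same. Along the step as a whole, the transition state of the (trimethylsilyl)methyl member is central, while the transition state of the 4-pyridyl member is late.

Where does each path end? The two open chains carry a ketene at one end, and the reaction energy in electronic energy between the minima at the two ends of the path at ωB97M-V/def2-TZVP//B3LYP-D3(BJ)/def2-SVP in the gas phase for the (trimethylsilyl)methyl member, 12.7 kcal/mol, is higher than that for the 4-pyridyl member, 10.6 kcal/mol.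

What charge sits on the two carbons of the breaking bond? The charge on C9 at the transition state of the 4-pyridyl member, -0.20 e, is more negative than that at the transition state of the (trimethylsilyl)methyl member, -0.16 e. At the other end of the breaking bond, the charge on C2 at the transition state of the (trimethylsilyl)methyl member, 0.29 e, is more negative than that at the transition state of the 4-pyridyl member, 0.33 e.

Does the charge on C2 go along with the barrier here?

In this pair the lower barrier in electronic energy above the minimum at the reactant end of the path at ωB97M-V/def2-TZVP//B3LYP-D3(BJ)/def2-SVP in the gas phase goes with the more positive charge on C2 at the transition state.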